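What changes between the atoms in this step, and how high is its barrier? Start with the drawing, `CC(C)(C)[C:3]1=[C:11](C)[CH2:7][CH:1]=[CH:10][CH2:5]1>>CC(C)(C)[c:3]1[c:11](C)[cH:7][cH:1][cH:10][cH:5]1.[H][H]`, and the groups around its reacting atoms: C3 bears a tert-butyl group, C11 bears a methyl group, and C5 and C7, the two ring methylene carbons, sit next to C3 and C11 respectively. The step drawn here, read from left to right, is a loss of dihydrogen from a cyclohexa-1,4-diene to an arene. The reactant is a six-membered carbon ring that runs C3, C11, C7, C1, C10, C5, with double bonds drawn at C3-C11 and C1-C10. C5 carries the reacting hydrogen H5, and C7 carries the reacting hydrogen H7. C5 and C7 stand opposite each other in the ring. Two bonds break, C5-H5 and C7-H7, and one new bond forms, H5-H7, which gives dihydrogen. The ring bonds C5-C3, C5-C10, C11-C7 and C7-C1 gain double-bond character, and the product `C[c:11]1[cH:7][cH:1][cH:10][cH:5][c:3]1C(C)(C)C` carries a new arene ring in which C5 and C7 each bear one hydrogen. Electronic energies in the gas phase, barriers from the reactant at its lowest located minimum; both levels on geometries from B3LYP-D3(BJ)/def2-SVP. This step's barrier is 43.3 kcal/mol at B3LYP-D3(BJ)/def2-SVP and 43.5 kcal/mol at B3LYP-D3(BJ)/def2-TZVP: it moves by +0.2 kcal/mol. The class's own record, 100 steps computed alike: a median move of +0.4 kcal/mol, eight of ten from +0.2 kcal/mol to +0.6 kcal/mol: this step lies at the lower edge of that span. For a next step of this class computed alike, add the class's median to its barrier at B3LYP-D3(BJ)/def2-SVP and allow 0.2 kcal/mol either way for the barrier at B3LYP-D3(BJ)/def2-TZVP: in the class itself that held for eight of ten or more of the steps. With nothing added this step's barriers at B3LYP-D3(BJ)/def2-SVP and at B3LYP-D3(BJ)/def2-TZVP lie 0.2 kcal/mol apart; adding the median gives 43.7 kcal/mol and leaves 0.2 kcal/mol: within the allowance. This step is itself among the 100 steps counted.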